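`C[C:3](=[CH:7][CH-:10][N+:8](c1ccncc1)=[CH2:2])[CH3:5]`

Of the bonds H5-C2 and H5-C5, which is made and which is broken in `C[C:3](=[CH:7][CH-:10][N+:8](c1ccncc1)=[CH2:2])[CH3:5]>>C[C:3](/[CH:7]=[CH:10]\[N:8](c1ccncc1)[CH3:2])=[CH2:5]`, and what does each side of the step consist of?

As drawn, from left to right, this step is a [1,6] shift of hydrogen from a methyl group, cis to the dipole on the far carbon of the vinyl group, to the methylene end of a vinyl azomethine ylide, giving an N-methyl-1-aminodiene.

H5-C2 is the new bond on the product side and H5-C5 is the bond that is gone: H5 passes from C5 to C2. The reactant `[CH2:2]=[N+:8]([CH-:10][CH:7]=[C:3](C)[CH3:5])c1ccncc1` carries two formal charges, a positive one on N8 and a negative one on C10. N8 is double-bonded to the methylene carbon C2, single-bonded to C10, and bears a pyridyl ring. C10 carries one hydrogen and is joined to C7, and C7 is double-bonded to C3. C3 bears two methyl groups, one of them the C5 methyl group that holds H5. The product `[CH2:5]=[C:3](C)/[CH:7]=[CH:10]\[N:8]([CH3:2])c1ccncc1` carries no formal charge on any atom. In it N8 is an amine nitrogen with three single bonds, to C2, to C10 and to the pyridyl ring, and C2 is a methyl carbon. C5-C3 rises to a double bond and C3-C7 drops to a single bond. C7-C10 rises to a double bond and N8-C2 drops to a single bond. C3 and N8 stand cis across C7-C10 as drawn.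

All energies are electronic energies in the gas phase; a reaction energy is the difference between the reactant and the product, each at its lowest located minimum; one set of geometries, optimised at B3LYP-D3(BJ)/def2-SVP, serves both levels. From B3LYP-D3(BJ)/def2-SVP to ωB97M-V/def2-TZVP this step's reaction energy goes from -27.8 kcal/mol to -33.6 kcal/mol; the shift is -5.8 kcal/mol. Over 127 counted steps of this class, the same change of level shifts the reaction energy by -4.5 kcal/mol in the median, by -5.7 kcal/mol to -3.3 kcal/mol in eight of ten; this step is among those counted and lies under that span. For a further step in this class, take 4.5 kcal/mol off the value at B3LYP-D3(BJ)/def2-SVP, and the result estimates that step's reaction energy at ωB97M-V/def2-TZVP; 1.2 kcal/mol is the margin (how far that span reaches from its median); what the margin covers is the shift's spread among the counted steps, not the error of either level. For this step the rule yields -27.8 kcal/mol less 4.5 kcal/mol, that is -32.3 kcal/mol, where ωB97M-V/def2-TZVP gives -33.6 kcal/mol; the difference, 1.3 kcal/mol, is outside the margin; the rule aside, 5.8 kcal/mol separates the value at B3LYP-D3(BJ)/def2-SVP from the value at ωB97M-V/def2-TZVP.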